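`[CH2:4]=[O+:5][O-:3].CC(=O)/[CH:2]=[CH:1]/C(F)(F)F`

On the alkene, C2 carries the acetyl group and C1 carries the trifluoromethyl group, and the double bond between them is drawn with these two groups on opposite sides. The other partner is a chain of three atoms: C4 is a methylene end, doubly bonded to O5, which bears a formal positive charge, and O3 is the terminal oxygen, with a formal negative charge. The reaction as drawn is `[CH2:4]=[O+:5][O-:3].CC(=O)/[CH:2]=[CH:1]/C(F)(F)F>>CC(=O)[C@H:2]1[O:3][O:5][CH2:4][C@@H:1]1C(F)(F)F`.

Which atoms meet? The two ends of the chain are C4 and O3, and the two alkene carbons receive them. C4 bonds to C1, the carbon with the trifluoromethyl group, and O3 bonds to C2, the carbon with the acetyl group. The bonds C4-C1 and O3-C2 form, so two bonds form in this step.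

What becomes of the two double bonds? C4-O5 drops to a single bond, and C1-C2 drops to a single bond. The two oxygens stay bonded to each other, and neither bears a formal charge in the product.

What does the product look like? It is a five-membered ring of three carbons and two adjacent oxygens. Going round it from C2, one meets O3, O5, C4 and C1, and C1 is bonded back to C2. C1 and C2 are both stereocentres as drawn.

What stays untouched? The acetyl group keeps its carbon-oxygen double bond and its methyl group, the trifluoromethyl group keeps its three fluorines, and C4 keeps its two hydrogens.

What shape does the saddle point take? In the calculation the transition state of this step is exo, with the acetyl carbonyl group s-cis to the reacting C1-C2 double bond.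

No structure was relaxed in a solvent: each number there rests on single points at the gas-phase geometries and is set against the gas phase; energies are electronic, at B3LYP-D3(BJ)/def2-SVP, the barrier counted from the complex of the two partners; 0.5 kcal/mol or less counts as about the same. The calculation finds a barrier of 0.5 kcal/mol in the gas phase. For acetonitrile, the conductor-like model raises the barrier by 0.4 kcal/mol; SMD raises it by 0.2 kcal/mol: both count as about the same as in the gas phase. For toluene, the conductor-like model raises the barrier by 0.2 kcal/mol; SMD leaves it unchanged to the tenth of a kcal/mol: both count as about the same as in the gas phase. Acetonitrile and toluene leave the barrier about where the other does, 0.2 kcal/mol apart, both in the conductor-like model.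

By charge is meant the IAO charge. The labelled atoms are C1 and C2 of the alkene and C4, O5 and O3 of the three-atom chain, and at them the bonds C4-C1 and O3-C2 form while C4-O5 and C1-C2 drop to single bonds. At the transition state the labelled atoms bear about as much charge, signs aside, as at the reactant end of the path. Take 100 steps computed alike whose labelled atoms bear about as much charge, signs aside, at the transition state: acetonitrile in the conductor-like model lowers the barrier in 54 of them, leaves it about the same in 33 and raises it in 13; this step is among the 33 with about the same barrier; in SMD acetonitrile leaves this step's barrier about the same.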